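How high is the barrier for turning the amide in this molecule? Here is the drawing: `c1(cccc2c1[CH2:6][N:7]([CH2:4]C2)[C:2]([c:5]1ncc(c[cH:1]1)-c1ccc(Cl)cc1)=[O:3])N1CCN(C)CC1`. N7 sits in a six-membered ring fused to a benzene ring, and its neighbours in that ring are the methylenes C4 and C6. C6 is attached directly to the benzene ring, on the carbon next to the one carrying the methylpiperazine. The third group on N7 is the carbonyl carbon C2, which carries O3 and, through C5, a pyridine ring bearing a chlorophenyl group. The moving part is C2-N7. The step is a rotation about the carbon-nitrogen bond of a tertiary amide. No bond forms or breaks, and the drawing stays the same at both ends of the step. Behind both energies and geometries stands OrbMol v2 (a neural network potential).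

The forecaster began with the amide itself: twisting C2-N7 broke the donation of the N7 lone pair into the carbonyl, and a simple dialkyl amide in the gas phase set the reference cost. The aromatic ring on the carbonyl competed for that carbonyl and crowded the planar ground state, with one ring methylene forced to sit beside it, and both effects looked set to lower the barrier. Against that, the forecaster judged that the electron-poor pyridine withdrew charge and favoured nitrogen donation a little, which pushed the estimate back up, though it stayed somewhat below the simple amide figure. The two rotamers differed only in which methylene, C4 or C6, faced O3, and C6 seemed the more crowded for its benzylic place beside the piperazine. The forecaster took the start geometry to put the less hindered C4 by the oxygen, perhaps with better stacking of the rings, and predicted near-degeneracy with the end slightly higher. At the saddle, the forecaster pictured N7 pyramidalising and the lone pair leaving conjugation, with the axis stretching.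

Now the calculation, energies first. Barriers start from the first minimum, as gas-phase electronic energy. The computation shows a 16.4 kcal/mol barrier and 15.0 kcal/mol for the reverse step. The barrier is that of a single initial conformer. The guess for the barrier, 14.5 kcal/mol, lay 1.9 kcal/mol too low. The end lies 1.4 kcal/mol above the start. The guess for end minus start, 0.3 kcal/mol, lay 1.1 kcal/mol too low. A note on where these numbers come from. The potential approximates ωB97M-V with def2-TZVPD.

On to the geometry, starting with the two methylenes. The side of O3 is held by C4 before the turn and by C6 after the turn. At the transition state C4 and C6 straddle the carbonyl plane and lean toward O3. Then the pair of torsions that track them. The torsion angle O3-C2-N7-C6 runs from about -155° before the turn to 60° in the transition state and to about 5° after the turn. Before the turn the dihedral angle O3-C2-N7-C4 is about -5°, at the saddle point -61°, after the turn about 165°. Then the atoms of the amide itself. C2-N7 is 1.44 Å at the saddle, against 1.36 Å before the turn and 1.36 Å after the turn. For the axis at the transition state the guess, 1.44 Å, equals what was computed. The total of the bond angles around N7 reads about 330° at the saddle, against 353° before the turn and 357° after the turn. Before the turn C2-O3 is 1.22 Å, at the saddle point 1.20 Å, after the turn 1.22 Å. Last, the pyridine ring on C2 has its own part in this. At the transition state C2-C5 stands at 1.50 Å; it is 1.51 Å before the turn and 1.51 Å after the turn. The departure from flat about C2-C5 reads about 5° in the transition structure, against about 40° before the turn and about 40° after the turn. A turn about C2-C5 comes with the motion. One route remains open. Just one of the two ways over the top was calculated.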